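`O=[C:8]1[C:4](=O)[C@H:1](O)[NH:6]1`

The bonds to be broken are C8-C4 and C1-N6, and the bonds to gain order are C1-C4 and N6-C8, in the reaction `O=[C:8]1[C:4](=O)[C@H:1](O)[NH:6]1>>O=[C:4]=[CH:1]O.O=[C:8]=[NH:6]`. A carbon-carbon bond breaks, a carbon-nitrogen bond breaks, a carbon-carbon single bond becomes a double bond and a carbon-nitrogen single bond becomes a double bond: this step and the other members of its class, steps that start from one molecule, taken from two public data sets and computed anew, share this pattern of bonds. The class takes in which changing bonds share an atom and leaves out all else in a structure; in size the members go up to 9 non-hydrogen atoms.

The reactant `O=[C:8]1[NH:6][C@@H:1](O)[C:4]1=O` is a four-membered cyclic amide whose ring runs from C1 to C4, on to C8, on to N6 and back to C1. C8 is the amide carbonyl carbon, bonded to N6 and to C4 and bearing a doubly bonded oxygen. C4 is a ketone carbonyl carbon, so the two carbonyl groups stand side by side in the ring, joined through C8-C4. C1 is a stereocentre that carries one hydrogen and a hydroxyl group and is bonded to both C4 and N6, and N6 carries one hydrogen. C8-C4 and C1-N6 share no atom and stand opposite each other in the ring. Both break in the same step, while C1-C4 rises to a double bond and N6-C8 rises to a double bond. At the saddle point the reacting atoms C1, C4, C8 and N6 form a ring of four atoms. The new molecules are hydroxyketene, `O=[C:4]=[CH:1]O`, in which C4 bears double bonds to its oxygen and to C1, and isocyanic acid, `[NH:6]=[C:8]=O`, in which C8 bears double bonds to its oxygen and to N6.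

In this class one molecule passes through the saddle point; level, geometries and harmonic frequencies: B3LYP-D3(BJ)/def2-SVP; an ideal gas, 298.15 K, 1 atm; barriers count from the minimum at the reactant end of the path. The Gibbs free energy of activation is the electronic barrier plus the changes in zero-point energy and thermal enthalpy, plus the entropy term, which is minus the temperature times the change in entropy. This step's barrier is 56.3 kcal/mol in electronic energy and 53.3 kcal/mol in free energy: a correction of -3.0 kcal/mol. A lone molecule gives up neither its translation nor much of its rotation on the way up, so the entropy term stays small: -0.6 kcal/mol. Four in five of 77 counted steps of the class show a correction from -4.7 kcal/mol to -2.2 kcal/mol, median -3.5 kcal/mol; this step's correction lies inside that range. For a further step of the class: its electronic barrier less 3.5 kcal/mol, margin 1.3 kcal/mol: enough in at least four of five counted steps. What the median correction gives here, 52.8 kcal/mol, misses the computed 53.3 kcal/mol by 0.5 kcal/mol: inside the margin.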